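`CC(=O)/[CH:9]=[CH:6]/[CH:1]=[CH2:7].C=C[CH:4]=[O:5]`

Six atoms make up the ring in which the bonds change at the transition state: C9, C6, C1 and C7 from one molecule, C4 and O5 from the other. Going round it, the order is C9, C6, C1, C7, O5, C4, and back to C9. The four carbons come from `CC(=O)/[CH:9]=[CH:6]/[CH:1]=[CH2:7]`, an open chain with two carbon-carbon double bonds, one between C9 and C6, the other between C1 and C7, with a single bond joining C6 and C1. C7 is a plain methylene end. C9 is the other end of the diene, and it carries one hydrogen and an acetyl group, bonded through its carbonyl carbon. C6 and C1 carry one hydrogen each.

The other molecule is `C=C[CH:4]=[O:5]`, a small aldehyde. Its carbonyl group is the pair C4 and O5, and C4 also carries one hydrogen and a vinyl group.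

In this step C9-C4 forms, joining the acetyl-bearing end of the chain to the aldehyde carbon, and C7-O5 forms, joining the methylene end to the aldehyde oxygen. C6-C1 rises to a double bond. C9-C6 drops to a single bond, C1-C7 drops to a single bond, and C4-O5 drops to a single bond. Nothing leaves, so the two molecules end up as one. The transition state taken here is endo, with the diene s-cis.

The product is `C=C[C@@H:4]1[C@H:9](C(C)=O)[CH:6]=[CH:1][CH2:7][O:5]1`, a six-membered ring holding one oxygen and one carbon-carbon double bond. O5 stands between C7, now a ring methylene, and C4. The vinyl group stays on C4 and the acetyl group stays on C9, so these two groups stand on neighbouring ring carbons. Both of these carbons are stereocentres as drawn. The ring double bond lies between C6 and C1.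

This reaction's class has a card, which rests on 33 reactions of our own computing; each is, as drawn, a hetero-Diels-Alder reaction of a diene with a heterodienophile, and has a path that joins its two ends; all of them are computed here along the path that takes the endo approach, and pair butadiene or a 1-substituted open-chain diene with an aliphatic aldehyde. At ωB97M-V/def2-TZVP//B3LYP-D3(BJ)/def2-SVP in the gas phase, all energies are electronic; a barrier counts from the separated molecules. The card's barriers have a median of 26.2 kcal/mol; eight of ten lie between 22.6 kcal/mol and 29.4 kcal/mol. As an estimate for a member left out, the median of the others has a mean absolute error of 2.4 kcal/mol; for 55% of the members it lies within two kcal/mol. Made without this reaction, the estimate is 26.4 kcal/mol. Calculated, the barrier is 25.9 kcal/mol. Among the card's barriers this one lies inside the span that holds eight of ten. The estimate came out 0.5 kcal/mol too high, a miss smaller than the card's mean error of 2.4 kcal/mol. At the saddle point, for C9-C4 the card's middle eight tenths run from 1.99 Å to 2.15 Å, the card's estimate is 2.06 Å, the calculated length 2.23 Å; for C7-O5 the card's middle eight tenths run from 1.87 Å to 2.05 Å, the card's estimate is 1.98 Å, the calculated length 1.83 Å. By how far its bonds have changed, this is a central transition state.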